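Let us put the step on the board: `O=C1CC[N+:2](=[CH2:4])[N-:3]1.C1C[C:7](=[O:1])C1>>O=C1CC[N:2]2[CH2:4][C:7]3(CCC3)[O:1][N:3]12`. On the left we have a five-membered ring in which N2 and N3 are bonded to each other. N2 carries the formal plus charge and the methylene end C4. N3 carries the formal minus charge and is bonded to a ring carbonyl group. In the other molecule, a four-membered ring holds the carbonyl group C7 and O1, and C7 has a ring methylene group on each side.

Reading across the arrow, C4-C7 forms and N3-O1 forms. C4-N2 drops to a single bond, and C7-O1 drops to a single bond. A new ring closes through N2, C4, C7, O1 and N3, and C7 stays in its four-membered ring. The step drawn here, read from left to right, is a 1,3-dipolar cycloaddition of an azomethine imine to a carbonyl group. This way round is computed here as a rival to the other one; whether partners of these two kinds take it in an experiment is not said here.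

The saddle point and the minima on both sides are optimised at B3LYP-D3(BJ)/def2-SVP, and every other level we use is a single point on those geometries. How high is the barrier on that footing, and what does each of the other levels give for this same saddle point? What follows is electronic energy at B3LYP-D3(BJ)/def2-SVP in the gas phase wherever nothing else is named, with each barrier counted from the separated molecules. The calculation starts us off with a barrier in electronic energy above the separated molecules at B3LYP-D3(BJ)/def2-SVP in the gas phase that comes to 19.1 kcal/mol. On the same structures we write down a barrier in electronic energy above the separated molecules at M06-2X/6-31G(d)//B3LYP-D3(BJ)/def2-SVP in the gas phase that comes to 20.8 kcal/mol. Next on the board stands a barrier in electronic energy above the separated molecules at PBE0-D3(BJ)/def2-TZVP//B3LYP-D3(BJ)/def2-SVP in the gas phase that comes to 20.8 kcal/mol. Then we add a barrier in electronic energy above the separated molecules at ωB97M-V/def2-TZVP//B3LYP-D3(BJ)/def2-SVP in the gas phase that comes to 23.3 kcal/mol. We close the column with a barrier in electronic energy above the separated molecules at ωB97X-D/def2-TZVP//B3LYP-D3(BJ)/def2-SVP in the gas phase that comes to 24.8 kcal/mol.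

Now the other end of the path: where does the product stand against the two separated molecules? The calculation arrives at a reaction energy of 15.8 kcal/mol in electronic energy between the separate, relaxed molecules of the two sides at B3LYP-D3(BJ)/def2-SVP in the gas phase. Beside it we set a reaction energy of 7.6 kcal/mol in electronic energy between the separate, relaxed molecules of the two sides at M06-2X/6-31G(d)//B3LYP-D3(BJ)/def2-SVP in the gas phase. Then comes a reaction energy of 14.1 kcal/mol in electronic energy between the separate, relaxed molecules of the two sides at PBE0-D3(BJ)/def2-TZVP//B3LYP-D3(BJ)/def2-SVP in the gas phase. The next line holds a reaction energy of 11.1 kcal/mol in electronic energy between the separate, relaxed molecules of the two sides at ωB97M-V/def2-TZVP//B3LYP-D3(BJ)/def2-SVP in the gas phase. This column ends with a reaction energy of 16.0 kcal/mol in electronic energy between the separate, relaxed molecules of the two sides at ωB97X-D/def2-TZVP//B3LYP-D3(BJ)/def2-SVP in the gas phase.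

How far does each barrier stand from the one at the level of the geometry? We keep the same order of levels. For the opening entry, going from B3LYP-D3(BJ)/def2-SVP to M06-2X/6-31G(d)//B3LYP-D3(BJ)/def2-SVP, in electronic energy in the gas phase, raises the barrier, counted from the separated molecules, by 1.7 kcal/mol. Turning to the next, going from B3LYP-D3(BJ)/def2-SVP to PBE0-D3(BJ)/def2-TZVP//B3LYP-D3(BJ)/def2-SVP, in electronic energy in the gas phase, raises the barrier, counted from the separated molecules, by 1.7 kcal/mol. On the line below, going from B3LYP-D3(BJ)/def2-SVP to ωB97M-V/def2-TZVP//B3LYP-D3(BJ)/def2-SVP, in electronic energy in the gas phase, raises the barrier, counted from the separated molecules, by 4.2 kcal/mol. And for the closing entry, going from B3LYP-D3(BJ)/def2-SVP to ωB97X-D/def2-TZVP//B3LYP-D3(BJ)/def2-SVP, in electronic energy in the gas phase, raises the barrier, counted from the separated molecules, by 5.7 kcal/mol.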